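In `[H]/[N:5]=[CH:6]/C.C/[CH:4]=[C:9](\C)N>>C[CH:6]1[NH:5][C:9](C)(N)[CH:4]1C` the bonds to be made are C4-C6 and C9-N5, while C9-C4 drops to a single bond and C6-N5 drops to a single bond. The bonds that change in this step: a carbon-carbon bond forms, a carbon-nitrogen bond forms, a carbon-carbon double bond becomes a single bond and a carbon-nitrogen double bond becomes a single bond; the members of its class, steps that start from two molecules, drawn from a public data set and recomputed here, share this pattern. Of a structure only the changing bonds, and which of them have an atom in common, decide on membership; 10 non-hydrogen atoms is the largest member's size. The imine `[H]/[N:5]=[CH:6]/C` has a hydrogen on N5, which is double-bonded to C6, and C6 carries a methyl group and a hydrogen. The enamine `C/[CH:4]=[C:9](\C)N` has a methyl group and a hydrogen on C4, which is double-bonded to C9, and C9 carries a methyl group and an amino group. The imine carbon C6 pairs with C4, the enamine carbon that bears the hydrogen, and the imine nitrogen N5 pairs with C9, the enamine carbon that bears the amino group. At the saddle point C4, C6, N5 and C9 form a ring of four atoms. The product `C[CH:6]1[NH:5][C:9](C)(N)[CH:4]1C` is an azetidine, a saturated ring of three carbons and one nitrogen. New in it are the two ring bonds: C9 now bears N5, C4, the methyl group and the amino group, C4 and C6 are ring carbons joined to each other, and N5 is a ring nitrogen with its hydrogen. Electronic energies in the gas phase, barriers from the separated molecules; both levels on geometries from B3LYP-D3(BJ)/def2-SVP. This step's barrier is 47.2 kcal/mol at B3LYP-D3(BJ)/def2-SVP and 48.6 kcal/mol at ωB97M-V/def2-TZVP: it moves by +1.4 kcal/mol. Its class, 85 steps computed alike, has a median of +2.7 kcal/mol for that change, with eight of ten from +1.2 kcal/mol to +4.6 kcal/mol: this step lies inside that span. For a next step of this class computed alike, add the class's median to its barrier at B3LYP-D3(BJ)/def2-SVP and allow 1.9 kcal/mol either way for the barrier at ωB97M-V/def2-TZVP: in the class itself that held for eight of ten or more of the steps. 1.4 kcal/mol is this step's miss with nothing added, 1.3 kcal/mol its miss with the median added (47.2 kcal/mol gives 49.9 kcal/mol, against 48.6 kcal/mol at ωB97M-V/def2-TZVP); the second is within the allowance. This step is one of the 85 steps counted.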